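Which bonds change between which atoms in the step `COC(=O)[C:9]1=[C:6](COC(C)=O)[N:10](C)[C:7](=[O:1])[C:3]1=[O:8]>>COC(=O)[C:9](/[C:6](COC(C)=O)=[N:10]/C)=[C:3]=[O:8].[C-:7]#[O+:1]`, and what barrier does the calculation give for it?

The reactant `COC(=O)[C:9]1=[C:6](COC(C)=O)[N:10](C)[C:7](=[O:1])[C:3]1=[O:8]` is drawn as a five-membered ring of one nitrogen and four carbons. N10 carries a methyl group and is bonded to C6 and C7. C7 carries O1 as a ring carbonyl group and is bonded to C3, which carries O8 as a second ring carbonyl group, so the two carbonyl carbons are neighbours. C9 stands between C3 and C6 and carries the methyl ester group. C6 carries the acetoxymethyl group, and a ring double bond joins C9 and C6.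

As drawn, from left to right, this step is a loss of carbon monoxide from a pyrrole-2,3-dione to an imidoylketene.

Two bonds break, and both are bonds to C7: N10-C7 and C7-C3. C7 leaves the ring with O1 as `[C-:7]#[O+:1]`, carbon monoxide. The C7-O1 bond rises to a triple bond, and as drawn C7 bears a formal negative charge and O1 a formal positive charge. N10-C6 rises to a double bond: N10 now bears its methyl group as an imine nitrogen, and C6 bears the acetoxymethyl group as an imine carbon. C9-C6 drops to a single bond and C3-C9 rises to a double bond. C9 keeps the methyl ester group, and C3 now has two double bonds, one to C9 and one to O8, the ketene unit of the open-chain product `C/[N:10]=[C:6](\COC(C)=O)[C:9](=[C:3]=[O:8])C(=O)OC`. The C3-O8 bond is drawn double on both sides of the arrow.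

On geometries from B3LYP-D3(BJ)/def2-SVP throughout: electronic energies in the gas phase, with barriers from the reactant at its lowest located minimum. The barrier of this step: 45.2 kcal/mol at B3LYP-D3(BJ)/def2-SVP; 40.1 kcal/mol at B3LYP-D3(BJ)/def2-TZVP; the move, -5.1 kcal/mol. Of its class 125 steps are computed alike: for them that move has a median of -5.1 kcal/mol, and eight of ten lie between -5.6 kcal/mol and -4.6 kcal/mol: this step lies inside that span. A next step of this class computed alike: its barrier at B3LYP-D3(BJ)/def2-SVP plus the class's median, give or take 0.5 kcal/mol, is what to expect at B3LYP-D3(BJ)/def2-TZVP: it held in eight of ten or more of these steps. For this step too the sum came within the allowance: 40.1 kcal/mol, 0.0 kcal/mol from its barrier at B3LYP-D3(BJ)/def2-TZVP; without the median added the miss is 5.1 kcal/mol; this step is one of the 125 steps counted.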